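Notes to self on the ring opening `C=[C:8]1[CH-:5][C@@H:3](N)[N@@+:4]1(C)O>>C=[C:8](/[CH:5]=[CH:3]\N)[N:4](C)O`. The forecaster could see the two drawn structures, the list of bonds that change, and which method and medium were meant. It saw no energy, no length and no bond order from the calculation.

What the drawing gives. The reactant `C=[C:8]1[CH-:5][C@@H:3](N)[N@@+:4]1(C)O` is a four-membered ring. N4 carries a formal positive charge, a methyl group and a hydroxyl group. C5 carries the formal negative charge and is bonded to C3 and to C8. C3 bears an amino group, and C8 bears the methylene group outside the ring. In the step N4-C3 breaks. The drawn product `C=C(/C=C\N)N(C)O` is an open chain with no formal charges.

Now the forecast. The forecaster reasoned that the lone pair on the carbanion would push toward C3 while the nitrogen would leave with the pair of the breaking bond. It reasoned that both formal charges would be quenched and that the small ring would be relieved by opening. It thought the amino group should steady any positive character growing on C3, and that the charged nitrogen with its hydroxyl group should be an excellent leaving group. The forecaster judged that sharing the carbanion with the neighbouring alkene would cost something against the driving force. From a step that should give off much energy and cancel charges, it expected a low barrier. It also expected a transition state that would look like the reactant. The breaking bond was expected to be stretched only partway there.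

Then the calculation, geometry to begin with. The path has a single stage. The calculation gives N4-C3 measuring 1.68 Å at the reactant end of the path, and then N4-C3 measuring 2.04 Å at the transition state. The saddle point has a single imaginary frequency of 423i cm-1.

For the electronic side a convention is needed: charges are IAO charges and bond orders are Wiberg bond orders in the IAO basis, at B3LYP-D3(BJ)/def2-SVP. The calculation finds an N4-C3 bond order of 0.38 at the transition state, and N4-C3 has made 45% of its change in bond order. The two ring carbon-carbon bonds come out with a C5-C3 bond order of 1.12 and a C8-C5 bond order of 1.36. On the nitrogen the calculation puts N4 with a charge of 0.16 e at the reactant end of the path, then N4 with a charge of 0.04 e at the transition state. For the carbon it leaves, the values are C3 with a charge of 0.13 e at the reactant end of the path and C3 with a charge of 0.15 e at the transition state.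

Now the energies, with the convention stated once: unless something else is named, an energy here is an electronic energy at ωB97M-V/def2-TZVP on geometries from B3LYP-D3(BJ)/def2-SVP in the gas phase, and a barrier is counted from the minimum at the reactant end of the path. The calculation gives a barrier of 7.0 kcal/mol in electronic energy above the minimum at the reactant end of the path at ωB97M-V/def2-TZVP//B3LYP-D3(BJ)/def2-SVP in the gas phase. For the whole step it gives a reaction energy of -46.8 kcal/mol in electronic energy between the minima at the two ends of the path at ωB97M-V/def2-TZVP//B3LYP-D3(BJ)/def2-SVP in the gas phase.

Verdicts, item by item. On the barrier: the blind forecast of 8.0 kcal/mol for the barrier in electronic energy above the minimum at the reactant end of the path at ωB97M-V/def2-TZVP//B3LYP-D3(BJ)/def2-SVP in the gas phase came out 1.0 kcal/mol too high, which counts as a hit. On the length of the breaking bond: the blind forecast of 1.95 Å for N4-C3 at the transition state came out 0.09 Å too short, which counts as a hit. On the position of the saddle point along the path: the blind forecast that the transition state would be early does not hold: the saddle point is central.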